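How high is the barrier of the step `O=C1CC[N+:4](=[CH2:8])[N-:2]1.CCO[C:3](C)=[CH2:1]>>CCO[C@:3]1(C)[N:2]2C(=O)CC[N:4]2[CH2:8][CH2:1]1`, and what does its transition state look like?

The forecaster thought of the methylidene carbon C8 as the electrophilic end of the dipole. It reasoned that the terminal alkene carbon C1 would be the nucleophilic end.

As drawn, from left to right, this step is a 1,3-dipolar cycloaddition of an azomethine imine to an alkene.

Partner A is `[CH2:8]=[N+:4]1CCC(=O)[N-:2]1`, which bears N2, N4 and C8, and partner B is `[CH2:1]=[C:3](C)OCC`, which bears C1 and C3.

Partner A is built on a five-membered ring that holds two adjacent nitrogens, a carbonyl carbon and two methylene carbons. The carbonyl group stands next to N2, which carries the negative charge. C8 lies outside the ring as a methylene end, doubly bonded to the positively charged N4. In partner B, C1 is the terminal carbon of the double bond, and C3 carries an ethoxy group and a methyl group. Two bonds must form, C8-C1 and N2-C3. In the drawn product, C8-N4 and C1-C3 have each dropped to a single bond, and the ethoxy and methyl groups remain on C3.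

The forecaster reasoned that the ethoxy group should raise the highest occupied orbital of the alkene. It reasoned that electrons pushed from C1 toward C8 would leave an incipient positive charge on C3. The forecaster expected the two new bonds to differ in progress at the transition state. C8-C1 was thought to be the advanced bond of the two. The forecaster expected N2-C3 to stay long because it would close on a tertiary carbon flanked by the methyl and ethoxy groups. It reasoned that N2 would be delocalized into the carbonyl group as well. The forecaster judged that the long N2-C3 and the partly formed C8-C1 would mark the transition state as early. The activated enol ether and the cationic C8 should keep the barrier down. The forecaster reasoned that the partners would have to give up some complexation energy and distort the alkene all the same.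

Now the calculation. For the height of the barrier, the level is ωB97M-V/def2-TZVP//B3LYP-D3(BJ)/def2-SVP in the gas phase, the energies are given in electronic energy and a barrier is counted from the complex of the two partners, unless something else is named.

On the geometries optimised at B3LYP-D3(BJ)/def2-SVP, the saddle point's and those of the minima on both sides, the barrier in electronic energy above the complex of the two partners in the gas phase comes to 9.3 kcal/mol at B3LYP-D3(BJ)/def2-SVP, 13.9 kcal/mol at M06-2X/def2-TZVP, 7.6 kcal/mol at PBE0-D3(BJ)/def2-SVP, 12.5 kcal/mol at ωB97X-D/6-311+G(d,p) and 13.1 kcal/mol at ωB97M-V/def2-TZVP.

The blind forecast of 11.0 kcal/mol for the barrier in electronic energy above the complex of the two partners at ωB97M-V/def2-TZVP//B3LYP-D3(BJ)/def2-SVP in the gas phase came out 2.1 kcal/mol too low.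

The step as a whole comes with a reaction energy of -37.2 kcal/mol between the minima at the two ends of the path, in electronic energy at ωB97M-V/def2-TZVP//B3LYP-D3(BJ)/def2-SVP in the gas phase.

Deforming the two partners into their shapes at the saddle point costs energy: the electronic distortion energy of partner A at B3LYP-D3(BJ)/def2-SVP in the gas phase, 13.1 kcal/mol, is larger than that of partner B, 11.7 kcal/mol. Against this stands an electronic interaction energy of -24.3 kcal/mol between the two distorted partners at the transition state at B3LYP-D3(BJ)/def2-SVP in the gas phase.

The frontier orbitals of the two partners come next, with the HOMO of partner B at -6.0 eV at B3LYP-D3(BJ)/def2-SVP and the LUMO of partner A at -1.7 eV at B3LYP-D3(BJ)/def2-SVP. The gap from the HOMO of partner A to the LUMO of partner B at B3LYP-D3(BJ)/def2-SVP, 7.0 eV, is larger than the gap from the HOMO of partner B to the LUMO of partner A at B3LYP-D3(BJ)/def2-SVP, 4.3 eV.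

The geometry of the saddle point is the next question, and the optimised structure has C8-C1 at 2.15 Å at the transition state.

The forecast of 2.15 Å for C8-C1 came out exactly right, which counts as a hit.

The second new bond appears in the same structure with N2-C3 at 2.57 Å.

The forecast of 2.65 Å for N2-C3 came out 0.08 Å too long, which counts as a hit.

For comparison, the computed product has C8-C1 at 1.53 Å at the product end of the path and N2-C3 at 1.46 Å.

That leaves the question of how far the reaction has come at the saddle point. For this, bond orders are Wiberg bond orders in the IAO basis and charges are IAO charges, at B3LYP-D3(BJ)/def2-SVP. The two forming bonds stand at a C8-C1 bond order of 0.39 at the transition state and an N2-C3 bond order of 0.14. The two drawn double bonds of the partners stand at a C8-N4 bond order of 1.39 and a C1-C3 bond order of 1.46. Between the partners, partner B has given up 0.16 e of charge at the transition state, and partner A has taken up 0.16 e of charge at the transition state. In terms of progress, C8-C1 has covered 39% of the way to its product bond order at the transition state, and N2-C3 has covered 14% of the way to its product bond order. The two forming bonds have made 27% of their change in bond order on average.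

The blind forecast that the transition state would be early holds: the saddle point is early.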